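The forecaster could see the structures, the bonds that change, the level and the medium, and it could see no number of the calculation. Partner A is `[CH3:6][CH3:7]`, which bears H6, C6, C7 and H7, and partner B is `C/[N:5]=[N:8]/O`, which bears N5 and N8. In the drawn structure of partner B, N5 carries a methyl group, N8 carries a hydroxy group, and a double bond joins N5 to N8. H6 passes from C6 to N8 and H7 passes from C7 to N5, and the reacting atoms form a ring of six atoms at the transition state. The bonds N8-H6 and N5-H7 form, C6-H6 and C7-H7 break, C7-C6 rises to a double bond, and N8-N5 drops to a single bond.

The forecaster reasoned that taking two hydrogens out of partner A would cost more than saturating the nitrogen-nitrogen double bond would return. The forecaster concluded that the step should be endothermic and that the transition state should be late, with the carbon-hydrogen bonds stretched and the nitrogen-hydrogen bonds largely formed. The forecaster argued that two strong carbon-hydrogen bonds would have to weaken at once, and that partner A would have to flatten before the new double bond could pay anything back. The forecaster judged that this intrinsic cost and the endothermic bias should together set the barrier. The forecaster mistakenly thought that the hydroxy group would make N8 the more electron-rich and basic nitrogen, when that nitrogen is in fact N5, and so expected that N8 would accept H6 the more readily. On the forecaster's reasoning, C6-H6 should therefore be less stretched than C7-H7.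

For the energetics of the step, the level is B3LYP-D3(BJ)/def2-SVP in the gas phase and the energies are given in electronic energy, unless something else is named; a barrier is counted from the separated molecules. The calculation assigns the step a reaction energy of 28.2 kcal/mol in electronic energy between the separate, relaxed molecules of the two sides at B3LYP-D3(BJ)/def2-SVP in the gas phase. The climb to the transition state comes out as a barrier of 50.8 kcal/mol in electronic energy above the separated molecules at B3LYP-D3(BJ)/def2-SVP in the gas phase. The blind forecast of 46.0 kcal/mol for the barrier in electronic energy above the separated molecules at B3LYP-D3(BJ)/def2-SVP in the gas phase was 4.8 kcal/mol too low. The cost of reaching that point can be divided between the partners. The electronic distortion energy of partner A at B3LYP-D3(BJ)/def2-SVP in the gas phase, 64.0 kcal/mol, is larger than that of partner B, 10.2 kcal/mol. Against this stands an electronic interaction energy of -23.5 kcal/mol between the two distorted partners at the transition state at B3LYP-D3(BJ)/def2-SVP in the gas phase. On the orbital side, the calculation places the HOMO of partner A at -9.3 eV and the LUMO of partner B at -0.9 eV. The gap from the HOMO of partner B to the LUMO of partner A, 9.1 eV, is larger than the gap from the HOMO of partner A to the LUMO of partner B, 8.3 eV.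

The geometry of the saddle point, which has a single imaginary frequency of 1570i cm-1, comes next. On C6, the path opens with C6-H6 at 1.10 Å at the reactant end of the path and comes to C6-H6 at 1.38 Å at the transition state. The forecast of 1.38 Å for C6-H6 was exactly right, which counts as a hit. On C7, the path opens with C7-H7 at 1.10 Å at the reactant end of the path and comes to C7-H7 at 1.49 Å at the transition state. The forecast of 1.43 Å for C7-H7 was 0.06 Å too short, which counts as a hit. On the receiving side, the optimised structure has N8-H6 at 1.28 Å and N5-H7 at 1.21 Å. The path closes with N8-H6 at 1.02 Å at the product end of the path and N5-H7 at 1.02 Å.

How far each bond has come is a question for the bond orders, and bond orders are Wiberg bond orders in the IAO basis and charges are IAO charges. The two bonds to carbon show a C6-H6 bond order of 0.42 at the transition state and a C7-H7 bond order of 0.35. The two bonds to nitrogen show an N8-H6 bond order of 0.49 and an N5-H7 bond order of 0.57. The heavy-atom frame of the ring has a C7-C6 bond order of 1.40 and an N8-N5 bond order of 1.30. Across the ring, partner A has given up 0.21 e of charge at the transition state, and partner B has taken up 0.21 e of charge at the transition state. For the transfer of H6, C6-H6 has made 56% of its change in bond order at the transition state, and N8-H6 has made 55% of its change in bond order. C6-H6 and N8-H6 are about equally far along at the transition state. For the transfer of H7, C7-H7 has made 64% of its change in bond order at the transition state, and N5-H7 has made 63% of its change in bond order. C7-H7 and N5-H7 are about equally far along at the transition state. Along the path the bonds change in one stage. On average the four forming and breaking bonds stand at 60% of their change in bond order at the transition state. The blind forecast that the transition state would be late does not hold: this is a central transition state. B3LYP-D3(BJ)/def2-SVP puts this step's barrier too low: on the same geometries ωB97M-V/def2-TZVP gives 59.2 kcal/mol.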